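On seeing the structures, the forecaster thought of a closed loop of electrons in which a hydrogen is handed over while a carbon-carbon bond is given up. What do the drawings themselves say? The reactant is `[H]/[N:3]=[N:7]/[C:6](=C)/[C:9](=N/C)[OH:4]`. The hydroxyl hydrogen H4 leaves O4 and ends on the terminal azo nitrogen N3, and C9-C6 breaks, which splits the molecule into `CN=[C:9]=[O:4]` and `C=[C:6]=[N:7][NH2:3]`. The reacting atoms H4, O4, C9, C6, N7 and N3 close a ring of six at the transition state.

How high should the climb be? The forecaster reasoned that the nitrogen and the oxygen on C9 would make the departing fragment a very stable cumulene, so that the cost of cutting the carbon-carbon bond should come down. The forecaster argued that the azo group would accept the hydrogen readily. It reasoned that a strong sigma bond would still have to be paid for, and it expected a barrier somewhat under that of an all-carbon analogue.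

Where should the atoms stand at the top? The forecaster pictured H4 near the midpoint of its journey between oxygen and nitrogen. The carbon-carbon bond was expected to be stretched considerably but to be still partly intact. The forecaster concluded that the transition state would be central, since it thought that bond making and bond breaking would each be roughly midway.

A sceptic wants the geometry before anything else. What is the starting point of the hydrogen? The optimised reactant has O4-H4 measuring 0.99 Å at the reactant end of the path. Where is it at the saddle point? There the calculation finds O4-H4 measuring 1.83 Å at the transition state and N3-H4 measuring 1.03 Å. On the new bond to nitrogen, the forecast of 1.30 Å for N3-H4 is 0.27 Å longer than the calculated value. For reference, the finished bond appears as N3-H4 measuring 1.02 Å at the product end of the path.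

Next, the bond that holds the two fragments. It starts with C9-C6 measuring 1.51 Å at the reactant end of the path, and the saddle point has C9-C6 measuring 1.90 Å at the transition state. The forecast of 2.12 Å for C9-C6 is 0.22 Å longer than the calculated value.

Lengths alone do not tell how far a bond has changed, so a measure has to be fixed: charges are IAO charges and bond orders are Wiberg bond orders in the IAO basis. By that measure O4-H4 has made 94% of its change in bond order at the transition state, and N3-H4 has made 91% of its change in bond order. For the carbon-carbon bond, C9-C6 has made 55% of its change in bond order. What of the sequence? Along the path O4-H4 and N3-H4 change together, and along the path O4-H4 changes before C9-C6. Does the hydrogen carry a different charge on its way? The computed structures show a charge of 0.33 e on H4 at the reactant end of the path and a charge of 0.28 e on H4 at the transition state. Over all three bonds, the three forming and breaking bonds have made 80% of their change in bond order on average. As to where the saddle point lies on the path, the blind forecast that the transition state would be central does not hold: the saddle point is late.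

That leaves the energy, and an energy needs its convention stated: unless something else is named, an energy here is an electronic energy at B3LYP-D3(BJ)/def2-SVP in the gas phase, and a barrier is counted from the minimum at the reactant end of the path. Between the two ends the computation yields a reaction energy of 6.2 kcal/mol in electronic energy between the minima at the two ends of the path at B3LYP-D3(BJ)/def2-SVP in the gas phase. The climb to the six-membered saddle point comes out as a barrier of 33.4 kcal/mol in electronic energy above the minimum at the reactant end of the path at B3LYP-D3(BJ)/def2-SVP in the gas phase. Against that figure, the blind forecast of 32.0 kcal/mol for the barrier in electronic energy above the minimum at the reactant end of the path at B3LYP-D3(BJ)/def2-SVP in the gas phase lies 1.4 kcal/mol under the calculated value and counts as a hit.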